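I look at the drawn structures before anything else. In `C[C:9]#[N+:7][O-:8]` the atoms C9, N7 and O8 stand in a row. C9 is triple-bonded to N7 and carries a methyl group. N7 has the formal plus charge and O8 the formal minus charge. In `CCO[C:1]#[CH:5]` the triple bond joins C1 and C5. C1 bears the ethoxy group through its oxygen. C5 bears only a hydrogen.

Each molecule has two different ends. That gives two ways to join them, and I write both down. One way is `C[C:9]#[N+:7][O-:8].CCO[C:1]#[CH:5]>>CCO[c:1]1[o:8][n:7][c:9](C)[cH:5]1`. Here C9-C5 forms and O8-C1 forms. The ethoxy-bearing carbon ends up bonded to the ring oxygen. I call this the substituted carbon at oxygen path, and its product is `CCOc1cc(C)no1`. The other way is `C[C:9]#[N+:7][O-:8].CCO[C:1]#[CH:5]>>CCO[c:1]1[c:9](C)[n:7][o:8][cH:5]1`. Here C9-C1 forms and O8-C5 forms. The ethoxy-bearing carbon ends up bonded to the carbon with the methyl group. I call this the substituted carbon at carbon path, and its product is `CCO[c:1]1[cH:5][o:8][n:7][c:9]1C`. Either way a five-membered ring closes, with N7 and O8 bonded to each other inside it.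

What would someone reason who had only these structures? The forecaster reasoned that the ether oxygen would push electron density onto C5. It reasoned that C5 would then be the nucleophilic end of the alkyne. It thought that C9 would be the electrophilic end of the dipole and O8 the nucleophilic end. The forecaster argued that C9 with C5 and O8 with C1 would be the matched pairing. The rival pairing would send the nucleophilic O8 onto the nucleophilic C5. It would also bring the methyl and ethoxy groups near each other. The forecaster judged that the substituted carbon at oxygen path would have the lower barrier. It also guessed a definite size for the gap between the two barriers.

Unless the sentence names something else, read every energy as electronic energy at ωB97M-V/def2-TZVP on geometries from B3LYP-D3(BJ)/def2-SVP in the gas phase and every barrier as measured from the separated molecules. The blind forecast that the substituted carbon at oxygen path would have the lower barrier holds: the barrier in electronic energy above the separated molecules at ωB97M-V/def2-TZVP//B3LYP-D3(BJ)/def2-SVP in the gas phase on the substituted carbon at oxygen path, 13.5 kcal/mol, is lower than that on the substituted carbon at carbon path, 15.9 kcal/mol. On the size of the gap, the blind forecast of 3.0 kcal/mol for the gap by which the substituted carbon at oxygen path would lie below the other, both barriers taken in electronic energy above the separated molecules at ωB97M-V/def2-TZVP//B3LYP-D3(BJ)/def2-SVP in the gas phase, came out 0.6 kcal/mol too large, which counts as a hit.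

Next I follow each path to its saddle point, where the reacting atoms form a ring of five atoms. By bond order is meant the Wiberg bond order in the IAO basis, at B3LYP-D3(BJ)/def2-SVP. I take the substituted carbon at oxygen path now. Its saddle point has 2.16 Å for C9-C5 and 2.70 Å for O8-C1 at the transition state of the substituted carbon at oxygen path. How far have those two bonds come? C9-C5 has made 22% of its change in bond order, and O8-C1 has made 11% of its change in bond order.

Now the substituted carbon at carbon path, with its own pair of new bonds. Its saddle point has 2.20 Å for C9-C1 and 2.36 Å for O8-C5 at the transition state of the substituted carbon at carbon path. How far have these two come? C9-C1 has made 22% of its change in bond order, and O8-C5 has made 18% of its change in bond order. C9-C1 and O8-C5 are about equally far along at the transition state of the substituted carbon at carbon path.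

I ask where both saddle points sit along their paths. The transition state is early in both paths.

Now I set the two barriers side by side. The barrier in electronic energy above the separated molecules at ωB97M-V/def2-TZVP//B3LYP-D3(BJ)/def2-SVP in the gas phase of the substituted carbon at carbon path lies 2.4 kcal/mol above that of the substituted carbon at oxygen path. At the fork, the substituted carbon at oxygen path is favoured over the substituted carbon at carbon path, of the paths computed.

I turn to the products. The ring `CCOc1cc(C)no1` comes with a reaction energy on the substituted carbon at oxygen path of -93.9 kcal/mol in electronic energy between the separate, relaxed molecules of the two sides at ωB97M-V/def2-TZVP//B3LYP-D3(BJ)/def2-SVP in the gas phase. The ring `CCOc1conc1C` comes with a reaction energy on the substituted carbon at carbon path of -87.0 kcal/mol in electronic energy between the separate, relaxed molecules of the two sides at ωB97M-V/def2-TZVP//B3LYP-D3(BJ)/def2-SVP in the gas phase.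

I finish with the barriers at the level of the geometries. The barrier in electronic energy above the separated molecules at B3LYP-D3(BJ)/def2-SVP in the gas phase on the substituted carbon at oxygen path, 8.3 kcal/mol, is lower than that on the substituted carbon at carbon path, 11.5 kcal/mol.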